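`O=[C:7]1[CH2:1][C@H:5](c2ccncc2)[O:2]1>>O=[C:7]=[O:2].c1cc([CH:5]=[CH2:1])ccn1`

`C[C@@H:5]1[CH2:1][C:7](=O)[O:2]1>>C[CH:5]=[CH2:1].O=[C:7]=[O:2]`

Each of the two reactions drawn here, read from left to right, is a loss of carbon dioxide from a beta-lactone ([2+2] cycloreversion to an alkene).

The core is the same in the 4-pyridyl member and the methyl member: each reactant is a four-membered lactone. Going round the ring: carbonyl carbon C7, methylene carbon C1, then C5 with its one hydrogen and its substituent, then ring oxygen O2, and back to C7. C7 also carries the carbonyl oxygen outside the ring, and that oxygen stays on it throughout. In both reactions C1-C7 breaks and C5-O2 breaks, which cuts the ring into two fragments. O2-C7 rises to a double bond, and C1-C5 rises to a double bond. The one change sits on C5: a 4-pyridyl group in the 4-pyridyl member, a methyl group in the methyl member. The group stands directly on C5, an atom that loses a bond. The pyridine ring is joined through the carbon opposite its nitrogen, and none of its own bonds is drawn as changing. Products: carbon dioxide from C7, O2 and the carbonyl oxygen, plus an alkene from C1 and C5 with the group still on C5. That alkene is `C=Cc1ccncc1` for the 4-pyridyl member and `C=CC` for the methyl member.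

At 1.0 kcal/mol or less a gap counts as too close to call; the geometries come from the gas phase for both media; all barriers here are electronic energies from one level, B3LYP-D3(BJ)/def2-SVP; both members' barriers are counted from the reactant at its lowest located minimum.

In the gas phase the calculation gives 35.2 kcal/mol for the 4-pyridyl member and 37.1 kcal/mol for the methyl member: the 4-pyridyl member has the lower barrier, by 1.9 kcal/mol.

For the 4-pyridyl member the barrier in a conductor-like polarizable continuum model of toluene is 33.2 kcal/mol, for the methyl member it is 35.7 kcal/mol: the 4-pyridyl member has the lower barrier, by 2.5 kcal/mol.

Between the gas phase and the conductor-like model of toluene the two barriers move by -2.0 kcal/mol (the 4-pyridyl member) and -1.4 kcal/mol (the methyl member); with its sign, as the methyl member's barrier less the 4-pyridyl member's, the gap reads +1.9 kcal/mol and then +2.5 kcal/mol: a move of 0.6 kcal/mol.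

Across 196 counted pairs of 106 reactions in this class, barriers move by 2.2 kcal/mol in the median, gaps by 0.8 kcal/mol, each taken without its sign; in eight of ten pairs the gap moves by 1.6 kcal/mol at most; counted over the 151 pairs whose gap is called in the gas phase: the same order in the conductor-like model of toluene in 145, the other order in none, too close to call in 6; this pair is among those counted.

When a further pair of the class is taken up, take the gap in the gas phase as the estimate of the gap in the conductor-like model of toluene, usually to within 1.6 kcal/mol; against a gap's 0.8 kcal/mol, a barrier's own median move is 2.2 kcal/mol: twice as much or more; these numbers leave aside how near the continuum model comes to the truth.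

With 0.6 kcal/mol, the move of this pair's gap lies within the allowance of 1.6 kcal/mol; and the order stands: the lower barrier is the 4-pyridyl member's in the gas phase and in the conductor-like model of toluene.

How often such an estimate holds was counted on some computed cases of the class; for further cases it may hold less often.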